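Let us write the reaction on the board, `[CH2:6]=[N+:3]=[N-:1].[CH2:4]=[S:9]>>[CH2:6]1[N:3]=[N:1][CH2:4][S:9]1`, and read off the bonds. C6-S9 and N1-C4 are the two bonds we have to make. C6-N3 and S9-C4 each drop to a single bond. Every atom that starts out bonded stays bonded, and C6, N3, N1, C4 and S9 end up in one ring of five atoms.

Now we change one thing. The partner `[CH2:6]=[N+:3]=[N-:1]` stays as it is. In place of `[CH2:4]=[S:9]` we write `CC[CH:4]=[S:9]`: an ethyl group stands on C4, where the hydrogen member carries one of its two hydrogens. The change therefore sits directly on a reacting atom. C4 gains a bond to N1, and it is also one end of S9-C4. What does this one group do to the barrier? What happens at the bond that C4 is making, and at the other new bond? Where does the charge go, and where does the step end?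

We begin with the height of the barrier. Energies are given in electronic energy at ωB97M-V/def2-TZVP//B3LYP-D3(BJ)/def2-SVP in the gas phase, unless something else is named, and a barrier is counted from the separated molecules. From the hydrogen member to the ethyl member the barrier in electronic energy above the separated molecules at ωB97M-V/def2-TZVP//B3LYP-D3(BJ)/def2-SVP in the gas phase goes up by 3.8 kcal/mol, from 0.2 kcal/mol to 4.0 kcal/mol.

Next we stand at each saddle point in turn and look at the atoms. By bond order is meant the Wiberg bond order in the IAO basis, by charge the IAO charge, at B3LYP-D3(BJ)/def2-SVP. The ethyl group sits on C4, and the bond to ask about is N1-C4. Then comes C6-S9, at the other end of the forming ring. How long is each of them, and what charge do C6 and N1 carry? The two members are about the same in the C6-S9 distance, the N1-C4 distance, the charge on C6 and the charge on N1, all at the transition state.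

Which of the two new bonds has come further in each member? At the transition state of the hydrogen member, C6-S9 and N1-C4 are about equally far along, and at the transition state of the ethyl member, C6-S9 and N1-C4 are about equally far along. And where on the path do the two saddle points sit? The transition state is early in both members.

What of the atom that carries the group? The charge on C4 at the transition state of the ethyl member, -0.23 e, is more positive than that at the transition state of the hydrogen member, -0.40 e. And its partner across S9-C4? The charge on S9 at the transition state of the hydrogen member, -0.05 e, is more positive than that at the transition state of the ethyl member, -0.09 e.

Where does the step end, once the ring is closed? The reaction energy in electronic energy between the separate, relaxed molecules of the two sides at ωB97M-V/def2-TZVP//B3LYP-D3(BJ)/def2-SVP in the gas phase for the hydrogen member, -41.0 kcal/mol, is lower than that for the ethyl member, -38.7 kcal/mol.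

How far does the effect hang on the level of theory? The barrier in electronic energy above the separated molecules at B3LYP-D3(BJ)/def2-SVP in the gas phase for the ethyl member, 0.9 kcal/mol, is higher than that for the hydrogen member, -2.6 kcal/mol.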